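Five atoms make up the ring in which the bonds change in `C1CC1[N+:2](=[CH2:9])[O-:4].C[C:3](C)=[CH:7]OC(F)(F)F>>C[C:3]1(C)[CH2:9][N:2](C2CC2)[O:4][C@@H:7]1OC(F)(F)F`: C9, N2 and O4 from one molecule, C3 and C7 from the other. As drawn, from left to right, this step is a 1,3-dipolar cycloaddition of a nitrone to an alkene. The new bonds are C9-C3 and O4-C7, and C9-N2 and C3-C7 each drop to a single bond. The transition state is endo, with the trifluoromethoxy group as the reference group.

One saddle point lies between these two ends, and a careful reader asks what its height actually means. Which kind of energy is quoted, and counted from where? Does the figure hold still when the kind of energy changes?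

Before any energy, the terms have to be known: here the level is ωB97M-V/def2-TZVP//B3LYP-D3(BJ)/def2-SVP in the gas phase, energies are told in electronic energy and a barrier is measured from the separated molecules, save where something else is named. What stands at the saddle point on those terms? The calculation gives a barrier of 17.8 kcal/mol above the separated molecules, in electronic energy at ωB97M-V/def2-TZVP//B3LYP-D3(BJ)/def2-SVP in the gas phase.

Is bare electronic energy enough? Zero-point energy is the first term to ask about. The saddle point then carries a barrier of 19.3 kcal/mol above the separated molecules, in electronic energy with zero-point energy at ωB97M-V/def2-TZVP//B3LYP-D3(BJ)/def2-SVP in the gas phase. Next comes enthalpy, and the computed saddle point carries a barrier of 18.6 kcal/mol above the separated molecules, in enthalpy at ωB97M-V/def2-TZVP//B3LYP-D3(BJ)/def2-SVP in the gas phase. How large is that move from electronic energy, taken alone? At B3LYP-D3(BJ)/def2-SVP in the gas phase, enthalpy in place of electronic energy moves the barrier, counted from the separated molecules, by 0.8 kcal/mol: the two values count as about the same.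

What remains to be known is the free energy, and the optimised saddle point carries a barrier of 32.9 kcal/mol above the separated molecules, in free energy (harmonic, 1 atm) at ωB97M-V/def2-TZVP//B3LYP-D3(BJ)/def2-SVP in the gas phase. And the move from electronic energy to this kind, taken alone? At B3LYP-D3(BJ)/def2-SVP in the gas phase, free energy (harmonic, 1 atm) in place of electronic energy raises the barrier, counted from the separated molecules, by 15.1 kcal/mol.

How much hangs on the treatment of the low modes? After Grimme, the saddle point carries a barrier of 33.5 kcal/mol above the separated molecules, in free energy (low modes after Grimme, 1 atm) at ωB97M-V/def2-TZVP//B3LYP-D3(BJ)/def2-SVP in the gas phase.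

The standard state of a free energy for dissolved molecules is the fixed concentration at which every species is counted. A further question is what that reference does to the barrier. The harmonic treatment then gives a barrier of 31.0 kcal/mol above the separated molecules, in free energy (harmonic, 1 M) at ωB97M-V/def2-TZVP//B3LYP-D3(BJ)/def2-SVP in the gas phase. The treatment after Grimme gives a barrier of 31.6 kcal/mol above the separated molecules, in free energy (low modes after Grimme, 1 M) at ωB97M-V/def2-TZVP//B3LYP-D3(BJ)/def2-SVP in the gas phase.

Where does the step lead? The path shows a -26.7 kcal/mol reaction energy between the minima at the two ends of the path, in electronic energy at B3LYP-D3(BJ)/def2-SVP in the gas phase. The path has a -33.4 kcal/mol reaction energy between the minima at the two ends of the path, in electronic energy at ωB97M-V/def2-TZVP//B3LYP-D3(BJ)/def2-SVP in the gas phase.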